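I begin with what is drawn: `Clc1cc(c(nc1)Oc1ccc(O[C@@H](c2oc(SC[C:5]#[CH:9])nn2)C)cc1)F.[N+:2](=[N-:1])=[N:4]C1CCCCC1>>c1([C@H](Oc2ccc(cc2)Oc2c(F)cc(cn2)Cl)C)nnc(SC[c:5]2[cH:9][n:4](C3CCCCC3)[n:2][n:1]2)o1`.

Let me read it atom by atom. C5 and C9 are the two carbons of the triple bond. C9 carries the hydrogen. C5 carries a methylene, and that methylene is bonded to sulfur. The sulfur sits on a five-membered ring with two nitrogens and one oxygen. On the azide, N4 carries the cyclohexyl ring, N2 is the central nitrogen, and N1 is the terminal one.

The reaction is a cycloaddition of an azide to a terminal alkyne that gives the 1,4-triazole.

I fix the bonds. C9-N4 forms. C5-N1 forms. The product holds a new five-membered ring. The rest of the substrate, with its chlorine and its fluorine, looks the same on both sides.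

Now the forecast, which I want on the table before any number. The forecaster had the structures, the changing bonds, the method and the questions, but no number. The forecaster judged the alkyne to be weakly activated at best. The forecaster reasoned that the sulfur-bearing methylene would withdraw electrons only slightly. It thought the five-membered ring on sulfur too remote to matter much. The forecaster judged the azide to be ordinary and fairly unreactive. It reasoned that the barrier would be chiefly the cost of bending both partners. The forecaster pictured the large substrate making contacts with the cyclohexyl azide. It expected some of that contact to be lost at the saddle point, and it expected this to raise the barrier a little.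

On the geometry, the forecaster reasoned that the unsubstituted C9 could approach closely. It expected C9-N4 to be the shorter new bond. The forecaster thought that C5-N1 would be the longer one because C5 bears the substituent.

That is the forecast. I need an energy now.

A neural network potential named OrbMol v2 produced the energies and coordinates. The potential imitates ωB97M-V with def2-TZVPD. A small network trained on related steps at the potential's target DFT level corrected both geometries and energies.

Barriers count from the complex of both partners, as gas-phase electronic energy.

I take the climb. The computation returns a barrier of 23.1 kcal/mol. One arrangement and conformer of the partners was followed, and a lower one may exist.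

The blind forecast of 22.0 kcal/mol for the barrier came out 1.1 kcal/mol too low.

For the whole step I write down an energy change of -71.6 kcal/mol, between the path's two minima.

On to the bonds. GFN2-xTB gave both the charges and the Wiberg bond orders.

I look at the two new bonds. The saddle point has a bond order of 0.28 for C9-N4 at the saddle and a bond order of 0.26 for C5-N1.

Now the bonds inside the partners: a bond order of 2.56 for C9-C5, a bond order of 1.48 for N4-N2 and a bond order of 2.09 for N2-N1.

Next I want distances, and I take the product side. There I find a C9-N4 length of 1.35 Å in the path's last minimum and C5-N1 at 1.36 Å at the end of the path.

Back to the saddle point, one bond at a time. The computed structure shows a C9-N4 length of 2.11 Å in the transition state.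

The guess of 2.10 Å for C9-N4 was 0.01 Å too short.

I go to the other bond, where the computed geometry has a C5-N1 separation of 2.16 Å at the saddle.

The forecast of 2.26 Å for C5-N1 came out 0.10 Å too long.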